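On the left of `c1coc([CH2:7][OH:8])n1.C1CC1[CH:6]=[O:2]>>c1coc([CH:7]=[O:8])n1.C1CC1[CH2:6][OH:2]` stand two molecules, each with its reacting carbon joined directly to a ring. The step drawn here, read from left to right, is an uncatalysed transfer of two hydrogens from an alcohol to a carbonyl group. The alcohol `[OH:8][CH2:7]c1ncco1` is an oxazole, a five-membered ring, with a hydroxymethyl group on the ring carbon between the ring oxygen and the ring nitrogen. C7 is the methylene carbon of that group; it bears O8, and O8 bears H8. H7 is one of the two hydrogens on C7. The carbonyl partner `[O:2]=[CH:6]C1CC1` is a three-membered carbon ring bearing a formyl group. C6 is the formyl carbon, joined to one ring carbon, and it carries one hydrogen and the doubly bonded O2. H7 passes from C7 to C6: H7-C7 breaks and H7-C6 forms. H8 passes from O8 to O2: O8-H8 breaks and H8-O2 forms. C7-O8 rises to a double bond, and C6-O2 drops to a single bond. The products are the oxazole aldehyde `O=Cc1ncco1` and the alcohol `OCC1CC1`. Every barrier is taken from the separated molecules; a solvent model enters by single points alone, on the geometries optimised in the gas phase; every barrier here is an electronic energy at B3LYP-D3(BJ)/def2-SVP. For this step the calculation gives a barrier of 23.4 kcal/mol in a conductor-like polarizable continuum model of acetonitrile and of 22.7 kcal/mol in the SMD (solvation model based on density) continuum model of acetonitrile: the change of model shifts the barrier by -0.7 kcal/mol. Among the steps counted for the class, 249 in all, the median of the shifts is -0.8 kcal/mol, and -1.0 kcal/mol to -0.5 kcal/mol is the span of eight in ten; this step, itself counted, lies within that span. If a further step of this class is in question, its barrier in the conductor-like model of acetonitrile less 0.8 kcal/mol stands for the one in the SMD model of acetonitrile; the margin on that is 0.3 kcal/mol, the span's greatest distance from the median; the margin tells how well the one model's barrier can stand in for the other's, nothing on either model's accuracy. This step's barrier by the rule is 23.4 kcal/mol less 0.8 kcal/mol, which is 22.6 kcal/mol; the calculation in the SMD model of acetonitrile gives 22.7 kcal/mol, so that 0.1 kcal/mol lies between the two, inside the margin; had nothing been taken off, 0.7 kcal/mol would lie between the two. On the same geometries the more reliable ωB97M-V/def2-TZVP puts this step's gas-phase barrier 9.3 kcal/mol higher than B3LYP-D3(BJ)/def2-SVP does.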